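`CCOC(=O)[C:4]1=[C:9](C)[CH2:8][N:1]=[N:7][CH2:2]1>>CCOC(=O)[C:4]([C:9](C)=[CH2:8])=[CH2:2].[N:1]#[N:7]`

`CC(=O)c1ccc([C:4]2=[C:9](C)[CH2:8][N:1]=[N:7][CH2:2]2)cc1>>CC(=O)c1ccc([C:4]([C:9](C)=[CH2:8])=[CH2:2])cc1.[N:1]#[N:7]`

Taken from left to right as drawn, each of the two reactions is a retro-Diels-Alder loss of dinitrogen from a 3,6-dihydropyridazine to a diene.

The single change between the two structures is the group on C4: the ethoxycarbonyl member carries an ethoxycarbonyl group there, and the 4-acetylphenyl member carries a benzene ring whose carbon opposite the point of attachment bears an acetyl group. On the left-hand side of each reaction stands one molecule, a six-membered ring with two adjacent nitrogen atoms joined by a double bond, a methylene group on either side of that pair, and a carbon-carbon double bond opposite it. On the right-hand side stand two molecules, an open-chain diene and dinitrogen. Two bonds break, C8-N1 and C2-N7, and the ring is gone with them. N7-N1 rises to a triple bond, and N1 and N7 make up the dinitrogen molecule. C8-C9 and C4-C2 each rise to a double bond, and C9-C4 drops to a single bond, so the diene has the carbon chain C8, C9, C4, C2. The changed group sits on C4 on both sides, and so on an atom whose bonds change: C4 is doubly bonded to C9 and singly to C2 on the left, singly to C9 and doubly to C2 on the right. C2, the neighbour of C4, is the carbon end of the broken C2-N7 bond; C8-N1 lies further off, beyond C9.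

Both reaction energies are defined alike: the difference between the separate, relaxed molecules of the two sides, with the left-hand side subtracted; lower means more negative or less positive, and a lower member is named only where the two differ by more than 1.0 kcal/mol; only the medium changes; the reaction energies stay electronic and at B3LYP-D3(BJ)/def2-SVP; reactants and products keep their gas-phase structures, and the solvent model is applied to these in a single-point calculation. The ethoxycarbonyl member's reaction energy in the gas phase amounts to -25.8 kcal/mol, the 4-acetylphenyl member's to -28.7 kcal/mol, so that the 4-acetylphenyl member lies 2.9 kcal/mol lower. In a conductor-like polarizable continuum model of acetonitrile the reaction energy of the ethoxycarbonyl member is -22.3 kcal/mol and that of the 4-acetylphenyl member -24.8 kcal/mol; the 4-acetylphenyl member's reaction energy is the lower of the two, by 2.5 kcal/mol. The difference, the 4-acetylphenyl member's reaction energy less the ethoxycarbonyl member's, is itself a reaction energy: that of a formal exchange, the 4-acetylphenyl member's reaction run forwards and the ethoxycarbonyl member's run backwards. Putting the conductor-like model of acetonitrile in place of the gas phase shifts the ethoxycarbonyl member's reaction energy by +3.5 kcal/mol and the 4-acetylphenyl member's by +3.9 kcal/mol; the difference was -2.9 kcal/mol and becomes -2.5 kcal/mol: a change of 0.4 kcal/mol. The count for this class covers 315 pairs built from 253 reactions: by size, reaction energies shift by 3.2 kcal/mol in the median and differences change by 0.4 kcal/mol; eight in ten differences change by no more than 0.8 kcal/mol; for the 240 pairs that can be ranked in the gas phase, the ranking in the conductor-like model of acetonitrile is the same in 221, reversed in 1 and too close to call in 18; this pair is one of the pairs counted for the class. In the case of one more pair from this class, carry the difference in the gas phase over unchanged; eight times out of ten the difference in the conductor-like model of acetonitrile lies within 0.8 kcal/mol of that; the lower member stays the lower in 221 of 240 pairs that can be ranked; one reaction energy alone shifts by 3.2 kcal/mol in the median, at least double the 0.4 kcal/mol of a difference; whether the continuum model is right in itself, these counts do not say. The rule, applied to this pair, misses by 0.4 kcal/mol, within the 0.8 kcal/mol allowed; the 4-acetylphenyl member stays the lower member, in the gas phase and in the conductor-like model of acetonitrile.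

How often such an estimate holds was counted on some computed cases of the class; for further cases it may hold less often.

With the geometries unchanged, a better level, ωB97M-V/def2-TZVP, gives gas-phase reaction energies of -31.8 kcal/mol for the ethoxycarbonyl member and -34.6 kcal/mol for the 4-acetylphenyl member.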